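`C[C:1](=[CH2:6])[C-:9](c1cc(F)cc(F)c1)[N+:5](C)=[CH2:8]>>C[C:1]1=[C:9](c2cc(F)cc(F)c2)[N:5](C)[CH2:8][CH2:6]1`

`CCC[C-:9]([C:1](C)=[CH2:6])[N+:5](C)=[CH2:8]>>CCC[C:9]1=[C:1](C)[CH2:6][CH2:8][N:5]1C`

The pair shown is made of two reactions of a single class: each time, from left to right as drawn, a 1,5-electrocyclisation of a C-vinyl azomethine ylide.

The single change between the two reactions is the group on C9: a 3,5-difluorophenyl ring in the 3,5-difluorophenyl member, a propyl chain in the propyl member. On the left-hand side of each reaction stands an open-chain species with two formal charges. C9 carries the negative charge and is bonded to N5, which carries the positive charge, a methyl group and a double bond to the methylene carbon C8. C9 is also bonded to C1, which carries a methyl group and a double bond to the methylene carbon C6. On the right-hand side stands an uncharged five-membered ring containing one nitrogen atom. The ring runs N5, C8, C6, C1, C9. The right-hand side has a new single bond C8-C6, joining the two methylene ends, and a double bond C9-C1. Gone are the double bonds N5-C8 and C1-C6: each of these atom pairs is joined by a single bond on the right-hand side. Both formal charges are gone as well. The changed group sits on C9 on both sides, directly on an atom whose bonds change: C9 is one end of C9-C1. C8 and C6, the ends of the new bond, each lie two bonds from C9.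

The four reaction energies are electronic energies, computed for the gas phase; reaction energies are ranked with their signs, the more negative being the lower, and not ranked at 1.0 kcal/mol or less apart; either member's reaction energy is a difference between the reactant and the product, each at its lowest located minimum: right-hand side less left-hand side; structures are not part of the comparison: reactants and products are those optimised at B3LYP-D3(BJ)/def2-SVP for both levels. At M06-2X/def2-TZVP, -46.2 kcal/mol is computed as the reaction energy of the 3,5-difluorophenyl member, -48.1 kcal/mol as that of the propyl member; the difference comes to 1.9 kcal/mol, and the lower value belongs to the propyl member. At ωB97M-V/def2-TZVP the 3,5-difluorophenyl member shows a reaction energy of -50.3 kcal/mol, the propyl member one of -51.8 kcal/mol: a difference of 1.5 kcal/mol, and the propyl member lies lower. Run the propyl member's reaction forwards and the 3,5-difluorophenyl member's backwards, on paper: the energy of that exchange is the propyl member's reaction energy less the 3,5-difluorophenyl member's. From M06-2X/def2-TZVP to ωB97M-V/def2-TZVP, -4.1 kcal/mol is the shift of the 3,5-difluorophenyl member's reaction energy and -3.7 kcal/mol that of the propyl member's; the difference was -1.9 kcal/mol and becomes -1.5 kcal/mol: a change of 0.4 kcal/mol. For 154 counted pairs from 112 reactions of the class, one reaction energy shifts by 3.7 kcal/mol and a pair's difference by 0.3 kcal/mol (median sizes); in eight pairs out of ten the difference changes by 0.7 kcal/mol at most; a lower member is named at M06-2X/def2-TZVP in 125 pairs; at ωB97M-V/def2-TZVP that member stays lower in 117, gives way in none, and the call is too close in 8; this pair is one of the pairs counted for the class. On a further pair from this class, take the difference at ωB97M-V/def2-TZVP to be its value at M06-2X/def2-TZVP: within 0.7 kcal/mol of that value eight times out of ten; of the 125 ranked pairs the ranking survives in 117; a difference changes by 0.3 kcal/mol in the median, a reaction energy on its own shifts by 3.7 kcal/mol: at least twice as much; whether either level is right in itself, these counts do not say. The rule, applied to this pair, misses by 0.4 kcal/mol, within the 0.7 kcal/mol allowed; at M06-2X/def2-TZVP as at ωB97M-V/def2-TZVP, the lower reaction energy belongs to the propyl member.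

How often such an estimate holds was counted on some computed cases of the class; for further cases it may hold less often.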